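`[CH:2]#[N+:1][O-:9].CS[CH:3]=[CH2:4]>>CS[C@H:3]1[O:9][N:1]=[CH:2][CH2:4]1`

`Br[C:2]#[N+:1][O-:9].CS[CH:3]=[CH2:4]>>CS[C@H:3]1[O:9][N:1]=[C:2](Br)[CH2:4]1`

As drawn, from left to right, either reaction is a 1,3-dipolar cycloaddition of a nitrile oxide to an alkene. Both reactions share the same alkene, methyl vinyl sulfide, in which C3 carries the sulfur of the methylthio group and C4 is a methylene end. The other partner in each reaction is a nitrile oxide: a chain of C2, N1 and O9 with a triple bond between C2 and N1, a formal positive charge on N1 and a formal negative charge on O9. In both members two bonds form, C2-C4 and O9-C3. No bond breaks: C2-N1 drops to a double bond, C4-C3 drops to a single bond, and the formal charges are gone. The one group that is changed sits on C2, a hydrogen atom in the hydrogen member and a bromine atom in the bromo member. That group stands directly on an atom that gains a bond. The products are isoxazolines, five-membered rings of O9, N1, C2, C4 and C3. Both kinds of energy are asked on one set of geometries, optimised at B3LYP-D3(BJ)/def2-SVP, with the harmonic frequencies from there; two barriers that lie 1.0 kcal/mol or less apart count as too close to call; both members' barriers are counted from the separated molecules; the barriers are told at B3LYP-D3(BJ)/def2-SVP, in the gas phase, all of them; the free energies are for 298.15 K, each molecule taken as an ideal gas at 1 atm; the free energy, unlike the electronic energy, counts that two separate molecules give up free motion to reach one saddle point. For the hydrogen member the barrier in electronic energy is 6.6 kcal/mol, for the bromo member it is 2.1 kcal/mol, a gap of 4.5 kcal/mol with the bromo member as the lower. The hydrogen member comes to a barrier of 19.1 kcal/mol in free energy, the bromo member to one of 14.9 kcal/mol: the bromo member has the lower one, by 4.2 kcal/mol. From electronic energy to free energy the hydrogen member's barrier moves by +12.5 kcal/mol and the bromo member's by +12.8 kcal/mol; the gap, the bromo member's barrier less the hydrogen member's, goes from -4.5 kcal/mol to -4.2 kcal/mol: a move of 0.3 kcal/mol. Taking the counted pairs of the class together, 781 pairs of 884 reactions, the median size of a barrier's move is 13.0 kcal/mol, that of a gap's move 0.4 kcal/mol; 0.8 kcal/mol or less holds for eight of ten gaps; where the gap is called in electronic energy, in 445 pairs, the order holds in free energy in 367, turns in none and is too close to call in 78; this pair is among those counted. As for a further pair of this class, the gap in free energy is estimated as the gap in electronic energy, plus or minus 0.8 kcal/mol in eight cases of ten; the barriers themselves move at least twice as far: 13.0 kcal/mol in the median against 0.4 kcal/mol; these numbers leave aside how near the harmonic treatment comes to the truth. Worked on this pair: a move of 0.3 kcal/mol, within the 0.8 kcal/mol that eight of ten keep; and the order stands: the lower barrier is the bromo member's in electronic energy and in free energy.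

How often such an estimate holds was counted on some computed cases of the class; for further cases it may hold less often.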